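I start with the drawing: `COC(=O)[c:5]1o[cH:7][cH:6][cH:1]1.FC(F)C[CH:4]=[O:2]>>COC(=O)[C@@:5]12O[C@@H:7]([CH:6]=[CH:1]1)[O:2][C@@H:4]2CC(F)F`. The ester group sits on C5, a ring carbon of the furan next to the ring oxygen. C7 is the other carbon beside that oxygen, and it carries only hydrogen. C4 is the aldehyde carbon. It bears hydrogen and a difluoroethyl chain, and O2 is its oxygen. Two bonds form: C5-C4 and C7-O2. C4-O2 drops to a single bond. C1-C6 rises to a double bond. The furan oxygen ends up bridging C5 and C7.

As drawn, from left to right, this step is a hetero-Diels-Alder reaction of a diene with a heterodienophile.

The transition state is exo, and its reacting atoms form a ring of six atoms.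

Now the forecast made from these structures alone. The forecaster reasoned that the furan ring would have to give up part of its stabilization as it bends. It expected the ester group on C5 to pull electrons the wrong way. It thought the difluoroethyl chain would help the modest aldehyde carbonyl only slightly. These features should push the barrier upward. The forecaster reasoned that two new single bonds should repay the lost double bonds. It argued that the lost ring stabilization and the bridged skeleton would cancel most of that gain. The adduct should still end slightly below the separated molecules.

I need a number now. Unless something else is named, an energy here is an electronic energy at ωB97M-V/def2-TZVP on geometries from B3LYP-D3(BJ)/def2-SVP in the gas phase and a barrier is counted from the separated molecules. I begin with the bare saddle point, which stands at a barrier of 24.1 kcal/mol at ωB97M-V/def2-TZVP//B3LYP-D3(BJ)/def2-SVP in the gas phase, in electronic energy, above the separated molecules. The blind forecast of 29.0 kcal/mol for the barrier in electronic energy above the separated molecules at ωB97M-V/def2-TZVP//B3LYP-D3(BJ)/def2-SVP in the gas phase came out 4.9 kcal/mol too high.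

I add the zero-point term. Going from electronic energy to electronic energy with zero-point energy at B3LYP-D3(BJ)/def2-SVP in the gas phase raises the barrier, counted from the separated molecules, by 1.8 kcal/mol. That puts the step at a barrier of 25.9 kcal/mol at ωB97M-V/def2-TZVP//B3LYP-D3(BJ)/def2-SVP in the gas phase, in electronic energy with zero-point energy, above the separated molecules.

The enthalpy of activation is the heat content of the saddle point minus that of the separated molecules. The calculation assigns a barrier of 25.0 kcal/mol at ωB97M-V/def2-TZVP//B3LYP-D3(BJ)/def2-SVP in the gas phase, in enthalpy, above the separated molecules. Going from electronic energy to enthalpy at B3LYP-D3(BJ)/def2-SVP in the gas phase moves the barrier, counted from the separated molecules, by 0.9 kcal/mol: the two values count as about the same.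

Free energy is next, with every mode harmonic. I write down a barrier of 40.4 kcal/mol at ωB97M-V/def2-TZVP//B3LYP-D3(BJ)/def2-SVP in the gas phase, in free energy (harmonic, 1 atm), above the separated molecules. Going from electronic energy to free energy (harmonic, 1 atm) at B3LYP-D3(BJ)/def2-SVP in the gas phase raises the barrier, counted from the separated molecules, by 16.3 kcal/mol.

I turn to the low modes. Their treatment after Grimme yields a barrier of 40.7 kcal/mol at ωB97M-V/def2-TZVP//B3LYP-D3(BJ)/def2-SVP in the gas phase, in free energy (low modes after Grimme, 1 atm), above the separated molecules. Going from electronic energy to free energy (low modes after Grimme, 1 atm) at B3LYP-D3(BJ)/def2-SVP in the gas phase raises the barrier, counted from the separated molecules, by 16.6 kcal/mol.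

The standard state remains. The harmonic route now stands at a barrier of 38.5 kcal/mol at ωB97M-V/def2-TZVP//B3LYP-D3(BJ)/def2-SVP in the gas phase, in free energy (harmonic, 1 M), above the separated molecules. Going from electronic energy to free energy (harmonic, 1 M) at B3LYP-D3(BJ)/def2-SVP in the gas phase raises the barrier, counted from the separated molecules, by 14.4 kcal/mol. The Grimme route arrives at a barrier of 38.8 kcal/mol at ωB97M-V/def2-TZVP//B3LYP-D3(BJ)/def2-SVP in the gas phase, in free energy (low modes after Grimme, 1 M), above the separated molecules. Going from electronic energy to free energy (low modes after Grimme, 1 M) at B3LYP-D3(BJ)/def2-SVP in the gas phase raises the barrier, counted from the separated molecules, by 14.7 kcal/mol.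

Where does the step lead? The path closes with a reaction energy of 9.6 kcal/mol at ωB97M-V/def2-TZVP//B3LYP-D3(BJ)/def2-SVP in the gas phase, in electronic energy, between the minima at the two ends of the path. The geometry method gives a reaction energy of 17.1 kcal/mol at B3LYP-D3(BJ)/def2-SVP in the gas phase, in electronic energy, between the minima at the two ends of the path. The two sides show a reaction energy of 2.1 kcal/mol at ωB97M-V/def2-TZVP//B3LYP-D3(BJ)/def2-SVP in the gas phase, in electronic energy, between the separate, relaxed molecules of the two sides. The blind forecast of -3.0 kcal/mol for the reaction energy in electronic energy between the separate, relaxed molecules of the two sides at ωB97M-V/def2-TZVP//B3LYP-D3(BJ)/def2-SVP in the gas phase came out 5.1 kcal/mol too low.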